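Picture what the forecaster had on the desk: the drawn structures, the bonds that change, and the question. It had no energy, no distance and no geometry of any saddle point. You are in the same position for the next few minutes, so look at the drawing with me.

The reactant is `O=[C:7]=[N:5][O:3][CH2:4]O`, an open chain. The product is `O=[C:7]1[N:5]([CH2:4]O)[O:3]1`, and in it C7, N5 and O3 make a ring of three atoms, with the carbonyl oxygen still attached to C7 outside the ring. What has to happen on the way? The hydroxymethyl carbon C4 leaves O3 and ends up on N5, so C4-O3 breaks and C4-N5 forms. O3 then needs a new partner, and O3-C7 closes the ring. The hydroxyl group on C4 is bonded the same way on both sides of the arrow. The reacting atoms C4, O3, C7 and N5 form a ring of four atoms at the transition state.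

How did the forecaster argue from there? The forecaster reasoned that a small ring full of heteroatoms should lie well above the open chain in energy. It reasoned that moving an alkyl group from oxygen to nitrogen while a ring closes would ask for much bond reorganisation at once, with little stabilisation to pay for it. A very high barrier was therefore expected. The forecaster inferred that the transition state should look like the product, since the product was thought to be the high-energy end. The bond from C4 to O3 was expected to be well stretched at that point. The new ring bond from O3 to C7 was expected to be close to finished, only somewhat longer than an ordinary single bond of its kind.

Now you may open the calculation, and geometry comes before energy. Start with the bond that breaks. The optimised reactant has C4-O3 measuring 1.42 Å at the reactant end of the path, and the saddle point has C4-O3 measuring 2.18 Å at the transition state. On this distance, the forecast of 1.95 Å for C4-O3 is 0.23 Å shorter than the calculated value.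

What about the ring bond? At the saddle point you find O3-C7 measuring 1.38 Å, and the finished ring shows O3-C7 measuring 1.31 Å at the product end of the path. The blind forecast of 1.72 Å for O3-C7 at the transition state is 0.34 Å longer than the calculated value.

The third bond completes the geometry. The migrating carbon has C4-N5 measuring 2.21 Å, against C4-N5 measuring 1.46 Å at the product end of the path.

Distances are one way to look at a bond; how far has each one come electronically? A word on definitions: the bond orders are of Wiberg's kind, in the IAO basis and the charges are IAO charges, at B3LYP-D3(BJ)/def2-SVP. For the ring bond, O3-C7 has covered 82% of the way to its product bond order at the transition state, and for the bond that is given up, C4-O3 has covered 82% of the way to its product bond order. For the bond to nitrogen, C4-N5 has covered 24% of the way to its product bond order. Along the way, along the path C4-O3 changes before C4-N5, and the path has a single stage. Averaging helps here: on average the three forming and breaking bonds stand at 63% of their change in bond order at the transition state. As to where the saddle point sits, the blind forecast that the transition state would be late holds: the transition state is late.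

Only the energies are left. The convention is this: unless something else is named, an energy here is an electronic energy at ωB97M-V/def2-TZVP on geometries from B3LYP-D3(BJ)/def2-SVP in the gas phase, and a barrier is counted from the minimum at the reactant end of the path. Between the two ends, the computation yields a reaction energy of 6.4 kcal/mol in electronic energy between the minima at the two ends of the path at ωB97M-V/def2-TZVP//B3LYP-D3(BJ)/def2-SVP in the gas phase. How high is the climb, then? Two other functionals come before the reference one. One gives a barrier in electronic energy above the minimum at the reactant end of the path at B3LYP-D3(BJ)/def2-SVP in the gas phase that comes to 72.0 kcal/mol. Another gives a barrier in electronic energy above the minimum at the reactant end of the path at M06-2X/def2-TZVP//B3LYP-D3(BJ)/def2-SVP in the gas phase that comes to 74.3 kcal/mol. The reference level arrives at a barrier in electronic energy above the minimum at the reactant end of the path at ωB97M-V/def2-TZVP//B3LYP-D3(BJ)/def2-SVP in the gas phase that comes to 69.6 kcal/mol. Set against that number, the blind forecast of 48.0 kcal/mol for the barrier in electronic energy above the minimum at the reactant end of the path at ωB97M-V/def2-TZVP//B3LYP-D3(BJ)/def2-SVP in the gas phase lies 21.6 kcal/mol under the calculated value.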